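Question: for the fragmentation `C[O:1]/[C:8](N)=[N:3]\[CH3:7]>>C[O:1][CH3:7].N[C:8]#[N:3]`, how high is the barrier, how long are the breaking bonds at the saddle point, and where does that saddle point stand between the two sides?

The forecaster could see the drawn structures, the list of changing bonds, and the setting of the calculation; it could see no computed number. The reactant is `C[O:1]/[C:8](N)=[N:3]\[CH3:7]`. In it the methyl carbon C7 sits on the nitrogen N3, which is drawn with a double bond to C8, and C8 also carries an amino group and the methoxy oxygen O1. The products are `C[O:1][CH3:7]` and `N[C:8]#[N:3]`. Setting the two sides next to each other, C7-O1 forms, C7-N3 breaks and C8-O1 breaks. The reacting atoms O1, C8, N3 and C7 make a ring of four atoms at the transition state.

The forecaster reasoned that a methyl group handed between two heteroatoms inside so tight a ring would have to flatten. It expected the angle at C8 to be squeezed below what a trigonal carbon would prefer. The forecaster thought that the amino group on C8 would help to expel the oxygen, and it judged that the products would be thermodynamically comfortable. It expected these two points to ease the demand somewhat, but it concluded that the geometric cost of the ring would decide the height of the barrier. For the geometry, the forecaster pictured C7 nearly symmetrically placed between N3 and O1, and it expected the breaking contact to be slightly the longer of the two. The forecaster argued that C8-O1 should be considerably stretched but not gone, because the oxygen would still need its hold on C8 while receiving the methyl group. The forecaster concluded that the transition state would be balanced between the two sides, and it guessed central.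

Bond orders (Wiberg, IAO basis) and IAO charges are ours, at B3LYP-D3(BJ)/def2-SVP on the geometries of the RGD1 data set. The saddle point and the energies are that set's own: electronic energies at B3LYP-D3/TZVP in the gas phase, each side as the set optimised it, each molecule on its own. The set assigned the saddle point to this reaction with a trained classifier, and it reports no path followed from it at a DFT level.

The geometry of the four-atom ring comes before the energies. For the bond from the methyl carbon to nitrogen, the optimised saddle point has a C7-N3 distance of 2.32 Å at the transition state. On this length: the forecast of 2.05 Å for C7-N3 was 0.27 Å too short. The new contact of the methyl carbon to oxygen appears as a C7-O1 distance of 1.98 Å. The other breaking bond holds the oxygen to the central carbon, and here the structure shows a C8-O1 distance of 1.53 Å. The forecast of 1.80 Å for C8-O1 was 0.27 Å too long.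

The bond orders describe the same picture in another measure. On the two breaking bonds: the bond order of C7-N3 at the transition state, 0.41, is smaller than that of C8-O1, 0.70. The forming bond enters as C7-O1 with a bond order of 0.42 at the transition state, and the bond between the central carbon and nitrogen as C8-N3 with a bond order of 2.12. Expressed as shares of each bond's change between reactant and products, C7-N3 has made 61% of its change in bond order, and C7-O1 has made 42% of its change in bond order. C8-O1 has made 29% of its change in bond order. Two statements compare these shares: at the transition state, C7-N3 is further along than C7-O1, and C7-N3 is further along than C8-O1 at the transition state. The spread among the bonds is condensed in a synchronicity of 0.81 at the transition state. Over all three, on average the three forming and breaking bonds stand at 44% of their change in bond order at the transition state. As to where the saddle point stands between the two sides, the blind forecast that the transition state would be central holds: the saddle point is central.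

The energies remain. Between the reactant and the two products the calculation finds a reaction energy of 18.3 kcal/mol. In electronic energy at this level, the separate products lie uphill and are less comfortable than the forecaster judged. Recombination of the ether and the cyanamide faces a reverse barrier above the separate products that comes to 71.3 kcal/mol. In the forward direction, the fragmentation has a barrier above the reactant that comes to 89.6 kcal/mol. For that height, the blind forecast of 57.0 kcal/mol for the barrier was 32.6 kcal/mol too low.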